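Here is the step as drawn: `CC(=O)/[CH:9]=[CH:8]/[CH2:2][CH2:5]/[CH:6]=[CH:7]/C>>CC(=O)[C@H:9]([C@@H:7](C)[CH:6]=[CH2:5])[CH:8]=[CH2:2]`. On the left, C9 carries an acetyl group and is double-bonded to C8, and the carbonyl carbon sits right beside that alkene. At the other end of the chain, C7 carries a methyl group and is double-bonded to C6. Both double bonds are drawn trans. Between them stand two methylene groups, C2 and C5, bonded to each other: C2 hangs on C8 and C5 hangs on C6. Read along the chain, the carbons that matter run C9, C8, C2, C5, C6, C7: six carbons, with a double bond at each end and a single bond in the middle. Neither drawn structure has a ring.

Now the right-hand side. C9 and C7 are bonded to each other. C9 keeps its acetyl group and also carries a vinyl group made of C8 and C2. C7 keeps its methyl group and also carries a vinyl group made of C6 and C5. C2 and C5 are the methylene ends of those two vinyl groups, with no bond between them. Nothing is added or lost, and the product is an isomer of the reactant. So the two ends of the six-carbon stretch become the joined centre, and the two methylene carbons become the free ends. One carbon-carbon single bond forms, the one in the middle breaks, and both double bonds move over by one position. C9 now stands between the carbonyl carbon and the double bond of C8 and C2. The product as drawn has a stereocentre at C9 and another at C7, and the reactant has none. At the saddle point the reacting atoms form a ring of six atoms, a chair, with the carbonyl of the acetyl group s-cis to the reacting C8-C9 double bond.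

No structure was relaxed in a solvent: each number there rests on single points at the gas-phase geometries and is set against the gas phase; energies are electronic, at B3LYP-D3(BJ)/def2-SVP, the barrier counted from the minimum at the reactant end of the path; 0.5 kcal/mol or less counts as about the same. For this rearrangement the calculation finds a barrier of 32.9 kcal/mol in the gas phase. The new bond joins C7, with its methyl group, to C9, with its acetyl group. In acetonitrile the conductor-like model raises the barrier by 0.2 kcal/mol and SMD raises it by 1.2 kcal/mol: the first counts as about the same as in the gas phase. In toluene the conductor-like model raises the barrier by 0.2 kcal/mol and SMD raises it by 1.3 kcal/mol: the first counts as about the same as in the gas phase. Between the two solvents in the conductor-like model the barrier differs by 0.0 kcal/mol, which counts as about the same. The charges are IAO charges. The labelled atoms are the six chain carbons C9, C8, C2, C5, C6 and C7 as drawn: C7-C9 forms, C5-C2 breaks, C6-C5 rises to a double bond, C2-C8 rises to a double bond, C7-C6 drops to a single bond and C8-C9 drops to a single bond. At the transition state the labelled atoms bear about as much charge, signs aside, as at the reactant end of the path. In every 100 steps computed alike whose labelled atoms bear about as much charge, signs aside, at the transition state, acetonitrile in the conductor-like model lowers the barrier in 51, raises it in 16 and leaves it about the same in 33: this step belongs to the 33 with about the same barrier; in SMD acetonitrile raises this step's barrier.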